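`COC(=O)C[C:1](=[CH2:4])[CH2:3][O:7][S@@:5](C)=O`

C4-S5 has to be made and C3-O7 has to be broken in `COC(=O)C[C:1](=[CH2:4])[CH2:3][O:7][S@@:5](C)=O>>COC(=O)C[C:1]([CH2:4][S:5](C)(=O)=[O:7])=[CH2:3]`. The step drawn here, read from left to right, is a [2,3] rearrangement of an allyl sulfinate to an allyl sulfone.

What is the reactant? It is a single molecule, a methyl ester whose alpha methylene links the ester carbonyl carbon to C1. C1 is an alkene carbon: it carries the terminal methylene C4 through a double bond and the methylene C3 through a single bond. C3 bears O7, and O7 bears S5.

What sits at the sulfur? S5 carries a methyl group, one oxo oxygen and O7, and it is drawn as a stereocentre.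

What of the bonds between the reacting atoms? C1-C3 rises to a double bond, C4-C1 drops to a single bond, and O7-S5 rises to a double bond. At the saddle point, C4, C1, C3, O7 and S5 form a ring of five atoms.

What is new in the product? C3 is now the terminal methylene, and C4 is a methylene linking C1 to S5. S5 bears C4, the methyl group and two oxo oxygens, O7 among them.

The two barriers are taken from the reactant at its lowest located minimum; one level serves throughout, B3LYP-D3(BJ)/def2-SVP in the gas phase, for geometries and harmonic frequencies too; in this class one molecule passes through the saddle point. Vibrations keep half a quantum each even at absolute zero: the zero-point energy; its change on the way to the saddle point goes into the barrier. For this step the calculation gives 38.0 kcal/mol in electronic energy and 37.0 kcal/mol with zero-point energy: its correction is -1.0 kcal/mol. In the 98 steps counted for this class the median correction is -1.2 kcal/mol, four in five from -1.5 kcal/mol to -0.9 kcal/mol; this step's correction lies inside that range. An estimate for a further step of the class: its electronic barrier with 1.2 kcal/mol taken off, give or take 0.3 kcal/mol; at least four counted steps in five bear that out. Tried on this step: 38.0 kcal/mol with 1.2 kcal/mol taken off comes to 36.8 kcal/mol; the calculation gives 37.0 kcal/mol: 0.2 kcal/mol off, inside the margin.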